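The first partner, `NC[CH:1]([OH:5])[CH2:7]O`, is a three-carbon chain. Its middle carbon C1 carries the hydroxyl group O5-H5, an aminomethyl group, and the hydroxymethyl carbon C7. The second partner, `[CH2:8]=[NH:2]`, is nothing but a carbon-nitrogen double bond between C8 and N2. With labels the whole step is `NC[CH:1]([OH:5])[CH2:7]O.[NH:2]=[CH2:8]>>NC[CH:1]=[O:5].O[CH2:7][CH2:8][NH2:2]`.

Which bonds must change? C7-C8 forms and N2-H5 forms. C7-C1 breaks and H5-O5 breaks. C1-O5 rises to a double bond, and C8-N2 drops to a single bond. The products are the aldehyde `NC[CH:1]=[O:5]` and the amino alcohol `[NH2:2][CH2:8][CH2:7]O`. The six reacting atoms C1, O5, H5, N2, C8 and C7 form a ring of six atoms at the transition state.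

What would one expect from the structures alone? The forecaster reasoned that the passage of H5 from oxygen to nitrogen is the easy part and should run ahead of the carbon shift. It reasoned that negative character growing on O5 would push on the carbon-carbon bond being cut, while positive character growing at C8 would pull on the bond being made. The forecaster thought that moving a saturated carbon between two centres should be costly, since that carbon would have to stretch two strong bonds at once. It therefore expected a high barrier. The transition state should sit midway overall, because the forecaster pictured the hydrogen largely moved and the carbon partly moved there. The path was expected to run in two stages through one saddle point.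

Two conventions are needed for the walk along the path. For the energies, what follows is electronic energy at B3LYP-D3(BJ)/def2-SVP in the gas phase wherever nothing else is named, with each barrier counted from the complex of the two partners. For the bonds, bond orders are Wiberg bond orders in the IAO basis.

Where do the four atoms pairs stand on the reactant side of the stretch? The thing to look at is H5 between O5 and N2, and beside it the two distances from C7. In the calculation, at 26% of the stretch of the path in which the bonds change the electronic energy at B3LYP-D3(BJ)/def2-SVP in the gas phase is 45.3 kcal/mol above the complex of the two partners, with C7-C8 at 2.52 Å (bond order 0.05), N2-H5 at 1.40 Å (0.29), C7-C1 at 1.94 Å (0.81), H5-O5 at 1.06 Å (0.59).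

Where does the top lie? The transition state lies at 45% of the stretch of the path in which the bonds change. As to its position, the blind forecast that the transition state would be central holds: judged by how far the bond changes have come, the transition state is central.

How high is that top? The path's own level yields a barrier of 61.7 kcal/mol in electronic energy above the complex of the two partners at B3LYP-D3(BJ)/def2-SVP in the gas phase. A single-point energy on the same geometry puts it at a barrier of 68.9 kcal/mol in electronic energy above the complex of the two partners at ωB97M-V/def2-TZVP//B3LYP-D3(BJ)/def2-SVP in the gas phase. Regarding the height: the blind forecast of 45.0 kcal/mol for the barrier in electronic energy above the complex of the two partners at B3LYP-D3(BJ)/def2-SVP in the gas phase was 16.7 kcal/mol too low.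

Do the bonds change one after the other? For the hydrogen and the new carbon-carbon bond there is an answer: along the path H5-O5 changes before C7-C8. Between the hydroxyl bond and the old carbon-carbon bond, the blind forecast that H5-O5 would change before C7-C1 along the path gets no firm call, as the numbers point both ways: on the reactant side of the stretch the bond orders put H5-O5 ahead, while the distances put C7-C1 ahead. The forecast that the path would run in two stages does not hold: the path has a single stage.

What remains to be looked at is the product end, where the question is how close C7 has come to C8 and how distant it is from C1. There, at 98% of the stretch of the path in which the bonds change the electronic energy at B3LYP-D3(BJ)/def2-SVP in the gas phase is 22.1 kcal/mol above the complex of the two partners, with C7-C8 at 1.75 Å (bond order 0.88), N2-H5 at 1.02 Å (0.88), C7-C1 at 2.61 Å (0.03), H5-O5 at 1.85 Å (0.04).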